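A hydroxyl group, a methyl group and an amino group sit on three of the four reacting carbons of this furan, and a hydrogen sits on the fourth; the step is drawn as `C[c:9]1[c:7](O)o[cH:2][c:6]1N>>C[C:9]1=[C:6](N)[CH:2]2O[C:7]21O`. By its class are meant the steps of two public data sets, computed anew, that share its pattern of bonds formed, broken and changed in order between the same elements.

The reactant is a single five-membered ring of four carbons and one oxygen. C7 and C2 are the two carbons joined to the ring oxygen, one on either side of it. C7 bears the hydroxyl group and C2 bears the hydrogen. C9 is bonded to C7 and bears the methyl group. C6 is bonded to C2 and bears the amino group. C9 and C6 are bonded to each other, and this bond completes the ring. Written with localised bonds, the ring has one double bond between C7 and C9 and another between C6 and C2, with a single bond between C9 and C6. No atom in either structure carries a formal charge, and the two structures hold the same atoms: one molecule is converted into an isomer.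

The new bond joins C7 and C2, two carbons that the reactant links through the ring oxygen. C7-C2 forms. In the same step, C7-C9 drops to a single bond, C6-C2 drops to a single bond, and C6-C9 rises to a double bond. The ring oxygen keeps both of its bonds to carbon, and no bond to hydrogen changes. The product is bicyclic: a three-membered ring of C2, C7 and the oxygen shares the new bond with a four-membered carbon ring. C7 now bears the hydroxyl group on a saturated carbon, C2 bears its hydrogen on another, and the amino and methyl groups stand on the two ends of the new double bond.

Counted from the minimum at the reactant end of the path: electronic energies, gas phase, geometries from B3LYP-D3(BJ)/def2-SVP throughout. The barrier of this step: 79.4 kcal/mol at M06-2X/def2-TZVP; 78.3 kcal/mol at ωB97M-V/def2-TZVP; the move, -1.1 kcal/mol. Over 59 steps of the class, computed alike, that change has a median of -1.2 kcal/mol; its middle eight tenths run from -2.1 kcal/mol to -0.6 kcal/mol: this step lies inside that span. Add the class's median to a barrier at M06-2X/def2-TZVP: in eight of ten or more of these steps the sum lay within 0.9 kcal/mol of the barrier at ωB97M-V/def2-TZVP; on a next step of the class allow for as much. For this step the sum is 78.2 kcal/mol and the barrier at ωB97M-V/def2-TZVP 78.3 kcal/mol: 0.1 kcal/mol apart, within the allowance; without the median added the miss is 1.1 kcal/mol; this step is itself among the 59 steps counted.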